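I start at the reactant end, with two separate molecules on the page and nothing joined yet. The step as drawn is `C/[N:9]=[N+:1](\C)[N-:8]C(=O)C(F)(F)F.N#C[C:4]#[C:6]C#N>>C[N:9]1[N:1](C)[N:8](C(=O)C(F)(F)F)[C:6](C#N)=[C:4]1C#N`.

The step drawn here, read from left to right, is a 1,3-dipolar cycloaddition of an azimine to an alkyne.

I take the left molecule now. It is a chain of three nitrogens. N9 carries a methyl group and is double-bonded to N1. N1 carries the second methyl group and the formal plus charge. N8 carries the formal minus charge and a carbonyl group, and that carbonyl group bears a trifluoromethyl group.

I take the right molecule next. C4 and C6 are joined by a triple bond. Each of them carries one cyano group. That gives me four carbons in a row, with a nitrogen at each end.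

Now I map the atoms. N9 goes to C4. N8 goes to C6. Two bonds form, N9-C4 and N8-C6. I trace the ring on the right side of the drawing: N9, N1, N8, C6, C4, and back to N9. That is a ring of five atoms. N9-N1 drops to a single bond. C4-C6 is triple on the left and double on the right. N1-N8 is drawn single on both sides. The two formal charges are gone on the right. I am settled on this map.

Before I walk the path, I fix my terms. Barriers are counted from the complex of the two partners; unless something else is named they are given in electronic energy, in the gas phase, at B3LYP-D3(BJ)/def2-SVP. Also, by bond order is meant the Wiberg bond order in the IAO basis.

I watch N9-C4 and N8-C6 now. At 3% of the stretch of the path in which the bonds change the electronic energy at B3LYP-D3(BJ)/def2-SVP in the gas phase is 5.3 kcal/mol above the complex of the two partners, with N9-C4 at 2.59 Å (bond order 0.07), N8-C6 at 2.56 Å (0.07).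

Where does the transition state lie? The transition state lies at 46% of the stretch of the path in which the bonds change.

How high does it stand? In the calculation, the climb comes out as an 11.7 kcal/mol barrier in electronic energy above the complex of the two partners at B3LYP-D3(BJ)/def2-SVP in the gas phase. Beside it stands a 13.4 kcal/mol barrier in electronic energy above the complex of the two partners at ωB97M-V/def2-TZVP//B3LYP-D3(BJ)/def2-SVP in the gas phase.

How far have N9-C4 and N8-C6 come at the transition state? The two forming bonds have made 31% of their change in bond order at the transition state, on average: by that measure (under 40% early, over 60% late) it is early; where it lies on the way, in per cent of the stretch, is another measure.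

I note the profile as a whole. The path has a single stage.

I go on toward the product side and stay with N9, C4, N8 and C6. At 97% of the stretch of the path in which the bonds change the electronic energy at B3LYP-D3(BJ)/def2-SVP in the gas phase is 24.6 kcal/mol below the complex of the two partners, with N9-C4 at 1.49 Å (bond order 1.05), N8-C6 at 1.54 Å (0.90).

At 97% of that stretch the path is not yet at its end: the energy there lies 25.7 kcal/mol above the minimum at the product end of the path. The step as a whole has a reaction energy of -50.3 kcal/mol in electronic energy between the minima at the two ends of the path at B3LYP-D3(BJ)/def2-SVP in the gas phase.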